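Start with what sits around the reacting atoms in `COC(=O)[C@@H:1]([CH3:6])[S@:2](C)=[O:3]`. C1 carries three groups: the methyl ester, the methyl group C6 and the sulfinyl sulfur S2. S2 bears a methyl group of its own and the oxygen O3. H6 is one of the hydrogens on C6, and O3 stands two bonds away from C1, so O3 can reach H6 within the same molecule. The drawn products, `[CH2:6]=[CH:1]C(=O)OC` and `C[S:2][OH:3]`, tell what has to happen. H6-O3 forms. H6-C6 breaks and C1-S2 breaks. C6-C1 rises to a double bond, next to the ester carbonyl, and S2-O3 drops to a single bond. The whole step is `COC(=O)[C@@H:1]([CH3:6])[S@:2](C)=[O:3]>>COC(=O)[CH:1]=[CH2:6].C[S:2][OH:3]`, and the saddle point studied has the ester carbonyl s-cis to the developing double bond.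

What would one say about the cost from the structures alone? The forecaster pictured one cyclic passage of the hydrogen with no charged intermediate. It reasoned that the ester on C1 could conjugate with the developing double bond, and that this should ease the climb compared with a plain alkyl sulfoxide. The forecaster thought the s-cis shape would allow that conjugation. Against this, the forecaster argued that H6 comes from an unactivated methyl group and should be hard to remove, and that the bent path of the hydrogen would keep the cost up. For the reaction energy, the forecaster reasoned that the bonds given up should be worth more than the new ones, and that conjugation in the acrylate would repay only a part. It expected the fragmentation to cost energy.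

Before any energy is quoted, the convention: barriers are counted from the reactant at its lowest located minimum; unless something else is named they are given in electronic energy, in the gas phase, at ωB97M-V/def2-TZVP//B3LYP-D3(BJ)/def2-SVP. For this elimination the calculation finds a 32.5 kcal/mol barrier in electronic energy above the reactant at its lowest located minimum at ωB97M-V/def2-TZVP//B3LYP-D3(BJ)/def2-SVP in the gas phase. On the height of the saddle point, the blind forecast of 27.0 kcal/mol for the barrier in electronic energy above the reactant at its lowest located minimum at ωB97M-V/def2-TZVP//B3LYP-D3(BJ)/def2-SVP in the gas phase came out 5.5 kcal/mol too low. The two separated products stand at a reaction energy of 17.8 kcal/mol in electronic energy between the separate, relaxed molecules of the two sides at ωB97M-V/def2-TZVP//B3LYP-D3(BJ)/def2-SVP in the gas phase. The blind forecast of 12.0 kcal/mol for the reaction energy in electronic energy between the separate, relaxed molecules of the two sides at ωB97M-V/def2-TZVP//B3LYP-D3(BJ)/def2-SVP in the gas phase came out 5.8 kcal/mol too low.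

The same saddle point can be quoted with other numbers, and a reader of a computational paper needs to know which one is meant. Keeping the structures fixed and changing only the method, on the geometries optimised at B3LYP-D3(BJ)/def2-SVP, the saddle point's and those of the minima on both sides, the barrier in electronic energy above the reactant at its lowest located minimum in the gas phase comes to 18.6 kcal/mol at B3LYP-D3(BJ)/def2-SVP, 22.1 kcal/mol at B3LYP-D3(BJ)/6-31G(d), 27.2 kcal/mol at M06-2X/6-31G(d), 31.8 kcal/mol at ωB97X-D/def2-TZVP and 32.5 kcal/mol at ωB97M-V/def2-TZVP. Counted as shifts from the geometry's own method, in electronic energy in the gas phase, the change from B3LYP-D3(BJ)/def2-SVP to B3LYP-D3(BJ)/6-31G(d)//B3LYP-D3(BJ)/def2-SVP raises the barrier, counted from the reactant at its lowest located minimum, by 3.6 kcal/mol. Next, in electronic energy in the gas phase, the change from B3LYP-D3(BJ)/def2-SVP to M06-2X/6-31G(d)//B3LYP-D3(BJ)/def2-SVP raises the barrier, counted from the reactant at its lowest located minimum, by 8.6 kcal/mol. With the third method, in electronic energy in the gas phase, the change from B3LYP-D3(BJ)/def2-SVP to ωB97X-D/def2-TZVP//B3LYP-D3(BJ)/def2-SVP raises the barrier, counted from the reactant at its lowest located minimum, by 13.3 kcal/mol.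

The surroundings come last. For toluene, going from the gas phase to a conductor-like polarizable continuum model of toluene at B3LYP-D3(BJ)/def2-SVP, in electronic energy, raises the barrier, counted from the reactant at its lowest located minimum, by 1.5 kcal/mol, while going from the gas phase to the SMD (solvation model based on density) continuum model of toluene at B3LYP-D3(BJ)/def2-SVP, in electronic energy, moves the barrier, counted from the reactant at its lowest located minimum, by 0.7 kcal/mol, which counts as about the same. For acetonitrile, going from the gas phase to a conductor-like polarizable continuum model of acetonitrile at B3LYP-D3(BJ)/def2-SVP, in electronic energy, raises the barrier, counted from the reactant at its lowest located minimum, by 2.9 kcal/mol, and going from the gas phase to the SMD (solvation model based on density) continuum model of acetonitrile at B3LYP-D3(BJ)/def2-SVP, in electronic energy, raises the barrier, counted from the reactant at its lowest located minimum, by 2.0 kcal/mol.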